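`CC(C)C/[CH:8]=[CH:4]/[CH2:3][SiH2:9]C>>CC(C)C[C@H:8]([SiH2:9]C)[CH:4]=[CH2:3]`

`C[SiH2:9][CH2:3]/[CH:4]=[CH:8]/c1ccc(F)cc1>>C[SiH2:9][C@H:8](c1ccc(F)cc1)[CH:4]=[CH2:3]`

Read from left to right, both reactions drawn here are of one class: each is a 1,3-silyl shift of an allylsilane.

The single change between the two structures is the group on C8: the isobutyl member carries an isobutyl group there, and the 4-fluorophenyl member carries a benzene ring with fluorine para to C8. The rest of the two reactants is identical. Each is an open chain in which C4 and C8 share a double bond and the methylene carbon C3 stands next to C4. C3 is bonded to Si9, a silicon atom that also bears two hydrogens and a methyl group. In both members the Si9-C8 bond forms and the Si9-C3 bond breaks. In the same step C4-C8 drops to a single bond and C3-C4 rises to a double bond. The silicon atom thereby passes from one end of the three-carbon unit to the other. The varied group sits directly on a reacting atom: C8 is the carbon that takes up Si9, and it keeps the isobutyl or 4-fluorophenyl group from reactant to product. In each product C3 and C4 form a vinyl group, and C8 bears four different groups: hydrogen, the vinyl group, the silyl group and the varied group.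

The level and the medium stay the same throughout: B3LYP-D3(BJ)/def2-SVP, in the gas phase; the geometries come from B3LYP-D3(BJ)/def2-SVP for both kinds of energy, the harmonic frequencies from the same level; at 1.0 kcal/mol or less a gap counts as too close to call; the two barriers have the same kind of zero: the reactant at its lowest located minimum; the free energies are for 298.15 K, each molecule taken as an ideal gas at 1 atm.

In electronic energy the calculation gives 50.3 kcal/mol for the isobutyl member and 47.9 kcal/mol for the 4-fluorophenyl member; the 4-fluorophenyl member's is the lower by 2.4 kcal/mol.

The barriers in free energy are 50.3 kcal/mol for the isobutyl member and 48.2 kcal/mol for the 4-fluorophenyl member; the 4-fluorophenyl member's is the lower by 2.1 kcal/mol.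

The barriers move by 0.0 kcal/mol for the isobutyl member and by +0.3 kcal/mol for the 4-fluorophenyl member between electronic energy and free energy; with its sign, as the 4-fluorophenyl member's barrier less the isobutyl member's, the gap reads -2.4 kcal/mol and then -2.1 kcal/mol: a move of 0.3 kcal/mol.

Over 257 counted pairs, made of 198 reactions of this class, barriers move by 0.4 kcal/mol in the median, gaps by 0.3 kcal/mol, each taken without its sign; in eight of ten pairs the gap moves by 0.6 kcal/mol at most; of the 166 pairs whose gap is called in electronic energy, the order in free energy is the same in 153, the reverse in none and too close to call in 13; the count takes in this pair too.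

With a further pair of the class in view, take the gap in electronic energy as the estimate of the gap in free energy, usually to within 0.6 kcal/mol; a barrier by itself moves by 0.4 kcal/mol in the median, more than a gap (0.3 kcal/mol) but less than twice as far; these numbers leave aside how near the harmonic treatment comes to the truth.

This pair's own move of the gap, 0.3 kcal/mol, lies within the 0.6 kcal/mol that covers eight cases of ten; the 4-fluorophenyl member has the lower barrier in electronic energy and in free energy alike: the order holds.

How often such an estimate holds was counted on some computed cases of the class; for further cases it may hold less often.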